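Question: in the reaction `c1ccc([C:9]#[N+:1][S-:6])cc1.Fc1ccccc1[CH:2]=[CH2:8]>>Fc1ccccc1[C@@H:2]1[S:6][N:1]=[C:9](c2ccccc2)[CH2:8]1`, which bonds change, what does the transition state look like, and how high is the barrier of the step?

Two bonds have to form, C9-C8 and S6-C2, and no bond is drawn as breaking outright. C9-N1 is drawn as a triple bond on the left and as a double bond on the right. C8-C2 drops to a single bond. The sulfur-nitrogen link is drawn single on both sides. The step drawn here, read from left to right, is a 1,3-dipolar cycloaddition of a nitrile sulfide to an alkene. Partner A is `[S-:6][N+:1]#[C:9]c1ccccc1`, which bears N1, S6 and C9, and partner B is `[CH2:8]=[CH:2]c1ccccc1F`, which bears C2 and C8.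

Now the surroundings of the reacting atoms. C9 carries an unsubstituted phenyl ring, and N1 and S6 carry the formal positive and negative charge as drawn. C2 carries a phenyl ring with fluorine on the ring carbon next to the point of attachment, while C8 is a bare methylene end. The new bonds join C9 to C8 and S6 to C2, so a ring closes that contains C2, S6, N1, C9 and C8. Several questions are open. Do the bonds change in one stage, or does an intermediate lie between the two ends? How long are the forming bonds at the saddle point, and how far has each come? How do the frontier orbitals of the partners stand to each other, and what does it cost to bend each partner into shape? How high is the barrier, and where does the step end?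

Along the path the bonds change in one stage. The saddle point has a single imaginary frequency of 323i cm-1, and its geometry shows 2.23 Å for C9-C8 and 2.87 Å for S6-C2 at the transition state. The finished ring has C9-C8 measuring 1.52 Å at the product end of the path and S6-C2 measuring 1.87 Å. Charges are IAO charges and bond orders are Wiberg bond orders in the IAO basis, at B3LYP-D3(BJ)/def2-SVP. The two new bonds stand at C9-C8 with a bond order of 0.29 at the transition state and S6-C2 with a bond order of 0.19. C9-C8 stands at 29% of its change in bond order, and S6-C2 stands at 21% of its change in bond order. For the two multiple bonds of the starting molecules, the saddle point has C9-N1 with a bond order of 2.11 and C8-C2 with a bond order of 1.61. On average the two forming bonds stand at 25% of their change in bond order, and the saddle point is early. In the motion across the saddle, C9-C8 makes up 83% of the stretching of the two forming bonds in the imaginary mode, and S6-C2 makes up 17% of the stretching of the two forming bonds in the imaginary mode.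

Next come the frontier orbitals of the two partners. The gap from the HOMO of partner A to the LUMO of partner B at B3LYP-D3(BJ)/def2-SVP, 4.4 eV, and the gap from the HOMO of partner B to the LUMO of partner A at B3LYP-D3(BJ)/def2-SVP, 4.4 eV, are about the same.

The height of the step comes now. What follows is electronic energy at ωB97M-V/def2-TZVP on geometries from B3LYP-D3(BJ)/def2-SVP in the gas phase, with each barrier counted from the complex of the two partners, wherever nothing else is named. For the climb to the saddle point the calculation gives a barrier of 15.3 kcal/mol above the complex of the two partners, in electronic energy at ωB97M-V/def2-TZVP//B3LYP-D3(BJ)/def2-SVP in the gas phase.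

Bending each partner into its shape at the saddle point has its own price. The electronic distortion energy of partner B at B3LYP-D3(BJ)/def2-SVP in the gas phase, 3.4 kcal/mol, is smaller than that of partner A, 13.0 kcal/mol. With the attraction between the bent partners included, the 13.0 kcal/mol of electronic energy to distort partner A, the 3.4 kcal/mol of electronic energy to distort partner B and the electronic interaction energy of -14.0 kcal/mol between them add up to the barrier of 2.4 kcal/mol in electronic energy above the separated molecules at B3LYP-D3(BJ)/def2-SVP in the gas phase.

The step ends with a -43.3 kcal/mol reaction energy between the minima at the two ends of the path, in electronic energy at ωB97M-V/def2-TZVP//B3LYP-D3(BJ)/def2-SVP in the gas phase.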